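`C[C@H](c1ccccc1)[NH:4]C(=O)Nc1cccc([C:5](C)=[O:1])c1.[RuH:8]<-1<-2<-3<-4<-56(<-[NH2:3]CC[N]6S(=O)(=[O:6])C)<-[c]6([cH]5[cH]4[c]1(C)[cH]3[cH]26)C(C)C`

I look first at what sits on the metal. Ru8 holds the hydride H8 and the amine N3, and N3 carries H3. I keep both hydrogens in view from here on. The step is a ruthenium hydride meeting an aryl ketone with a urea arm: `C[C@H](c1ccccc1)[NH:4]C(=O)Nc1cccc([C:5](C)=[O:1])c1.[RuH:8]<-1<-2<-3<-4<-56(<-[NH2:3]CC[N]6S(=O)(=[O:6])C)<-[c]6([cH]5[cH]4[c]1(C)[cH]3[cH]26)C(C)C>>C[C@H](c1ccccc1)[NH:4]C(=O)Nc1cccc([C@@H:5](C)[OH:1])c1.[Ru:8]1<-2<-3<-4<-5<-6([N](CC[NH:3]1)S(=O)(C)=[O:6])<-[cH]1[cH]2[c]3(C(C)C)[cH]4[cH]5[c]16C`. In the starting complex Ru8 bears cymene and a mesylated ethylenediamine. The sulfonyl oxygen O6 belongs to that mesyl group. In the other partner, the ketone carbon C5 sits on a benzene ring, and a urea hangs from the same ring. The urea ends in a phenylethyl group, and H4 sits on the nitrogen that carries it. At the start and at the end the two drawn molecules form one complex. The step is the reduction of a carbonyl group by a ruthenium hydride and the amine bound beside it. As drawn, C5-H8 and O1-H3 form, and Ru8-H8 and N3-H3 break. Geometries and energies were produced by OrbMol v2, which is a neural network potential. The aromatic ring on C5 points away from the ring ligand of Ru8, and the opposite arrangement was not computed.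

The forecaster was given the drawing, the kind of step, the method and a note on the starting form, but no number. The forecaster judged the step a concerted delivery from outside the metal's shell, with the ketone kept off Ru8 throughout. It reasoned that the hydride H8 would lead toward C5 and that the proton H3 would follow late, perhaps after the saddle point. It judged that the cymene ring and the sulfonamide nitrogen made Ru8 hydridic, while the mesyl group kept H3 acidic. It expected H4 to hold on to O6 in both the starting minimum and the saddle point, helping neither state much relative to the other. It reasoned that such a preorganized complex faced only a small barrier. It weighed the new carbon-hydrogen and oxygen-hydrogen bonds against an electron-poor metal and an amido nitrogen that only partly compensated, and it expected a roughly neutral step, slightly uphill. It pictured C5-H8 as long but well advanced at the transition state, with Ru8-H8 only stretched a little.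

Now I leave the forecast and read the calculation. OrbMol v2 approximates ωB97M-V/def2-TZVPD; a small network trained at this level on similar steps corrected its electronic energies. Zero-point energy is not part of the electronic energies, while a hydrogen moves in this step. How steep is the climb? Gas-phase electronic energy is meant, counted from the starting minimum. I find a saddle point 23.6 kcal/mol above the start. One conformer and arrangement of the partners was followed, and a lower one is not ruled out. Counted from the start, the final form is 4.7 kcal/mol higher. I also read 18.9 kcal/mol for the reverse step. Did the forecast barrier survive? The guess for the barrier, 8.0 kcal/mol, lay 15.6 kcal/mol too low. And the balance of the whole step? The forecast of 2.0 kcal/mol for the end minus the start came out 2.7 kcal/mol too low.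

Now I go to the saddle point itself. At the transition state the hydride lies nearer to carbon than to the metal but still bridges both, and the proton is on the move. Where does H8 sit? C5-H8 measures 1.25 Å in the transition state, and at the transition state Ru8-H8 comes to 1.89 Å. On C5-H8 at the transition state the forecaster named 1.60 Å, which is 0.35 Å too long. The guess for Ru8-H8 at the saddle, 1.73 Å, came out 0.16 Å too short. And the proton H3? At the saddle point O1-H3 stands at 1.33 Å, and N3-H3 is 1.18 Å at the transition state. How straight are the two transfers? At the saddle point the angle Ru8-H8-C5 comes to 144°, and at the transition state the angle N3-H3-O1 comes to 162°. What has happened to the ketone group? O1-C5 stands at 1.33 Å at the saddle point. Does the metal keep N3? At the saddle point Ru8-N3 comes to 2.09 Å. Does the urea stay anchored on the mesyl group? The contact H4···O6 reads 2.1 Å at the transition state, against 2.0 Å at the start and 2.0 Å at the end. Bond lengths at the start and the end are left out, as too few were checked. One last worry stays with me. A stop on the way, at an ion pair in which only the hydride has moved, is not ruled out by this method, and it would mean a second saddle point.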